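Student: In `C[C@@H:5]1[C:3](c2ccccc2F)=[CH:2][CH2:4][S:8]1(=O)=O>>C/[CH:5]=[C:3](/c1ccccc1F)[CH:2]=[CH2:4].O=[S:8]=O`, which bonds have to change, and how high is the barrier?

Tutor: Two bonds have to break, C5-S8 and C4-S8, and both of them sit on the sulfur. They are the only links from S8 to carbon, so S8 leaves with its two oxygens as sulfur dioxide, `O=S=O`. No two atoms that stand apart in the reactant become bonded in the products.

Now read the reactant, `C[C@@H:5]1[C:3](c2ccccc2F)=[CH:2][CH2:4][S:8]1(=O)=O`. It is a ring of five atoms: S8, C4, C2, C3 and C5, with C5 closing back on S8. C5 carries the methyl group and one hydrogen, and it is the stereocentre of the molecule. C3 carries the ortho-fluorophenyl group and holds the one double bond of the ring, to C2. C4 is a plain methylene between C2 and the sulfur.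

Take S8 away and the four carbons remain as an open chain, C5, C3, C2, C4, with an open valence at each end. The chain settles this by shifting its double bond: C5-C3 rises to a double bond, C2-C4 rises to a double bond, and C3-C2 drops to a single bond. Three curved arrows draw the whole change. No hydrogen moves, and the fluorophenyl group keeps all its bonds.

What comes out is the diene `C/[CH:5]=[C:3](/c1ccccc1F)[CH:2]=[CH2:4]`. C4 is now a methylene end, and C5 is a doubly bonded carbon with its methyl group and its hydrogen, so the stereocentre is gone. As drawn, the methyl group stands on the same side of the C5-C3 double bond as C2, opposite the fluorophenyl group.

How high is the saddle point on this path?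

Each number in a solvent rests on single points at the gas-phase geometries, in electronic energy at B3LYP-D3(BJ)/def2-SVP, and is set against the gas phase; the barrier is counted from the minimum at the reactant end of the path; up to 0.5 kcal/mol counts as about the same. For this ring opening, the calculation finds a barrier of 22.6 kcal/mol in the gas phase. With the conductor-like model, acetonitrile raises the barrier by 1.5 kcal/mol; toluene raises it by 0.9 kcal/mol. With SMD, acetonitrile raises the barrier by 1.4 kcal/mol; toluene raises it by 0.8 kcal/mol. Which of the two continuum models is used, the conductor-like one or SMD, moves the barrier by no more than 0.5 kcal/mol for either solvent. Charges are IAO charges. The labelled atoms are C5, C3, C2, C4 and S8 of the ring as drawn; at them C5-S8 and C4-S8 break, C5-C3 and C2-C4 each rise to a double bond, and C3-C2 drops to a single bond. The labelled atoms bear 0.65 e less charge, whatever its sign, at the transition state than at the reactant end of the path. Take 100 steps computed alike whose labelled atoms bear over 0.10 e less charge, signs aside, at the transition state: acetonitrile in the conductor-like model lowers the barrier in 31 of them, leaves it about the same in 35 and raises it in 34; this step is among the 34 with the higher barrier; in SMD acetonitrile raises this step's barrier. This step's gas-phase barrier is better taken from ωB97M-V/def2-TZVP, which on the same geometries gives 37.2 kcal/mol.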